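The aldehyde `CC(C)[CH:7]=[O:1]` carries an isopropyl group and a hydrogen on its carbonyl carbon C7, whose oxygen is O1. The alcohol `C[CH2:9][CH2:8][OH:3]` is a straight three-carbon chain: its end carbon C8 bears two hydrogens and the hydroxyl oxygen O3 with its hydrogen H3, and the neighbouring methylene carbon C9 bears a methyl group. As drawn, the step is `C[CH2:9][CH2:8][OH:3].CC(C)[CH:7]=[O:1]>>[O:3]=[CH2:8].CC(C)[CH:7]([OH:1])[CH2:9]C`. A carbon-carbon bond forms, a hydrogen-oxygen bond forms, a carbon-carbon bond breaks, a hydrogen-oxygen bond breaks, a carbon-oxygen single bond becomes a double bond and a carbon-oxygen double bond becomes a single bond: this pattern the step shares with the other members of its class, steps that start from two molecules, all from a public data set, all recomputed at one level. In the steps of one class the same bonds change and the same ones share an atom; the members have at most 10 non-hydrogen atoms. Neither reactant carries a formal charge. Carbon C9 changes partner: the C8-C9 bond breaks and the C7-C9 bond forms, which places C9 and its methyl group on the carbonyl carbon as an ethyl group. Hydrogen H3 changes partner as well: the O3-H3 bond breaks and the O1-H3 bond forms. The two carbon-oxygen bonds carry the remaining changes: C8-O3 rises to a double bond, and C7-O1 drops to a single bond. At the saddle point the reacting atoms C7, O1, H3, O3, C8 and C9 form a ring of six atoms. New on the product side are formaldehyde, `C=O`, and the secondary alcohol `C[CH2:9][CH:7]([OH:1])C(C)C`, whose carbinol carbon C7 now bears a hydroxyl group and an ethyl group. In this class two molecules meet at the saddle point; level, geometries and harmonic frequencies: B3LYP-D3(BJ)/def2-SVP; ideal gases, 298.15 K, 1 atm each; barriers count from the separated molecules. A free energy of activation holds more than the electronic barrier: the changes in zero-point energy and thermal enthalpy, and the entropy change times minus the temperature. +11.2 kcal/mol: that is the correction of this step, whose barrier is 61.6 kcal/mol in electronic energy and 72.8 kcal/mol in free energy. The entropy term alone comes to +13.6 kcal/mol: at the saddle point two molecules move as one unit, and free motion has turned into vibration. 109 steps counted for the class: a median correction of +10.8 kcal/mol, four in five between +9.4 kcal/mol and +12.7 kcal/mol; this step's correction lies inside that range. The rule to carry over: electronic barrier plus 10.8 kcal/mol gives the barrier in free energy, within 1.9 kcal/mol for at least four in five counted steps. This step's own sum, 72.4 kcal/mol, misses the computed 72.8 kcal/mol by 0.4 kcal/mol: inside the margin. B3LYP-D3(BJ)/def2-SVP puts this step's electronic barrier too low: on the same geometries ωB97M-V/def2-TZVP gives 70.0 kcal/mol.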